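Notes to self on a pair of carbon shifts. Reading the drawn structures: `[H]/N=[C:1](\[CH:6]=[C:5]=[NH:9])[CH2:8]C>>[H]/[N:9]=[C:5](/[CH:6]=[C:1]=N)[CH2:8]C` is the methyl member and `[H]/N=[C:1](\[CH:6]=[C:5]=[NH:9])[CH3:8]>>[H]/[N:9]=[C:5](/[CH:6]=[C:1]=N)[CH3:8]` the hydrogen member. In both reactants C8 is bonded to C1, the imine carbon; C1 is bonded to C6, C6 to C5, and C5 carries N9 as the terminal nitrogen of the cumulated unit. In the product C8 is bonded to C5. Between the two pictures C8-C1 breaks and C8-C5 forms, one bond of each kind. C1, C6, C5 and C8 make the four-membered ring at the saddle point, and N9 is outside that ring.

What is changed: one group on C8, methyl in one member and hydrogen in the other. C8 is the very atom that gives up one bond and takes on another, and nothing else in the skeleton differs. Note also that reactant and product have the same atom connectivity, with the imine and the cumulated unit swapped.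

Questions. What does the methyl group on the migrating carbon do to the barrier? How long are the two bonds to C8 at each saddle point? Where does each step come out in energy?

Conventions for the energies: the level is B3LYP-D3/TZVP in the gas phase and the energies are given in electronic energy, unless something else is named; a barrier is counted from the reactant as the data set optimised it on its own. The energies are the RGD1 data set's own, at B3LYP-D3/TZVP; the set assigned each saddle point to its reaction with a trained classifier and reports no path followed from any of them at a DFT level; bond orders and charges are ours, at B3LYP-D3(BJ)/def2-SVP on the data set's geometries. For the barrier the calculation finds that from the hydrogen member to the methyl member the barrier in electronic energy at B3LYP-D3/TZVP in the gas phase (above the reactant as the data set optimised it on its own) goes down by 1.5 kcal/mol, from 73.3 kcal/mol to 71.8 kcal/mol.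

Now the saddle points, one bond at a time. The forming bond comes up next, and here C8-C5 at the transition state of the hydrogen member, 2.06 Å, is shorter than that bond at the transition state of the methyl member, 2.10 Å. Within the hydrogen member, C8-C1 at the transition state of the hydrogen member, 2.11 Å, is longer than C8-C5, 2.06 Å. Within the methyl member, C8-C5 at the transition state of the methyl member, 2.10 Å, and C8-C1, 2.08 Å, are about the same.

A word on bookkeeping for what comes next: by bond order is meant the Wiberg bond order in the IAO basis, at B3LYP-D3(BJ)/def2-SVP on the data set's geometries. On the breaking bond and on how far each bond has changed, the two members are about the same in the C8-C1 distance, the share of its change in bond order that C8-C5 has made and the share of its change in bond order that C8-C1 has made, all at the transition state. On the position of the saddle point, the transition state is central in both members.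

Finally the two sides of each step set against one another: the reaction energy in electronic energy at B3LYP-D3/TZVP in the gas phase (between the molecules of the two sides, each as the data set optimised it on its own) for the hydrogen member, 0.0 kcal/mol, and that for the methyl member, 0.0 kcal/mol, are about the same.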